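`CC(=O)/[CH:7]=[N+:4](/C)[O-:8].O=[N+]([O-])[CH:6]=[CH2:9]>>CC(=O)[C@H:7]1[N:4](C)[O:8][C@H:6]([N+](=O)[O-])[CH2:9]1`

`CC(=O)/[CH:7]=[N+:4](/C)[O-:8].N#CC[CH:6]=[CH2:9]>>CC(=O)[C@@H:7]1[N:4](C)[O:8][C@@H:6](CC#N)[CH2:9]1`

The two reactions drawn here belong to one class: read from left to right, each is a 1,3-dipolar cycloaddition of a nitrone to an alkene.

Both reactions start from one and the same nitrone: C7 carries a hydrogen and an acetyl group and is double-bonded to N4, N4 carries a methyl group and a formal positive charge, and O8, bonded to N4, carries a formal negative charge. Both alkenes have an unsubstituted methylene end, C9, double-bonded to C6, which carries one hydrogen and one other group. In both reactions two bonds form, C7-C9 and O8-C6, and no bond breaks. C7-N4 drops to a single bond, and so does C9-C6. The one group that is changed stands on C6, an atom that gains a bond: in the nitro member it is a nitro group attached through its nitrogen, and in the cyanomethyl member it is a methylene carbon carrying a cyano group, which places the cyano group one atom off C6. Each product is a saturated five-membered ring running N4, O8, C6, C9, C7 and closing back on N4. The acetyl group remains on C7, the methyl group on N4, and each member's group on C6.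

Each structure is the one optimised in the gas phase, with the solvent model added by a single-point calculation; the kind of energy and the level stay the same throughout: electronic energy, at B3LYP-D3(BJ)/def2-SVP; both members' barriers are counted from the separated molecules; gaps of 1.0 kcal/mol or less are left uncalled.

In the gas phase one finds a barrier of 3.5 kcal/mol for the nitro member and of 7.2 kcal/mol for the cyanomethyl member; the gap is 3.7 kcal/mol, and the lower barrier is the nitro member's.

For the nitro member the barrier in a conductor-like polarizable continuum model of acetonitrile is 6.0 kcal/mol, for the cyanomethyl member it is 11.3 kcal/mol; the nitro member's is the lower by 5.3 kcal/mol.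

From the gas phase to the conductor-like model of acetonitrile the nitro member's barrier moves by +2.5 kcal/mol and the cyanomethyl member's by +4.1 kcal/mol; taken as the cyanomethyl member's barrier less the nitro member's, the gap is +3.7 kcal/mol in the gas phase and +5.3 kcal/mol in the conductor-like model of acetonitrile, a move of 1.6 kcal/mol.

Over 161 counted pairs, made of 208 reactions of this class, the sizes of the moves have these medians: 2.9 kcal/mol for a barrier, 0.4 kcal/mol for a gap; for eight of ten gaps the move is 1.0 kcal/mol or less; the order that is called in the gas phase, in 97 pairs, stands in the conductor-like model of acetonitrile in 78, is turned round in 2 and is too close to call in 17; the count takes in this pair too.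

Turning to a further pair of the class, the estimate of the gap in the conductor-like model of acetonitrile is the gap in the gas phase, to within 1.0 kcal/mol in eight cases of ten; the barriers themselves move at least twice as far: 2.9 kcal/mol in the median against 0.4 kcal/mol; none of these numbers says how accurate the continuum model is.

The gap of this pair moves by 1.6 kcal/mol, which lies beyond the 1.0 kcal/mol that covers eight cases of ten; the pair's order holds: the nitro member has the lower barrier in the gas phase and in the conductor-like model of acetonitrile.

How often such an estimate holds was counted on some computed cases of the class; for further cases it may hold less often.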